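`N#C[c:6]1[cH:7][cH:4]o[cH:2]1.O=C[CH:8]=[CH2:1]`

Two bonds have to be made in this step: C4-C1 forms and C2-C8 forms. They join the furan `N#Cc1ccoc1`, labelled `N#C[c:6]1[cH:7][cH:4]o[cH:2]1`, to the enal `C=CC=O`, labelled `O=C[CH:8]=[CH2:1]`. Within the furan, C4-C7 drops to a single bond, C6-C2 drops to a single bond, and C7-C6 rises to a double bond. Within the enal, C1-C8 drops to a single bond. C6 bears the cyano group and C8 bears the aldehyde group, so the new link C2-C8 lies next to both substituents in the bicyclic ether `N#CC1=C[C@@H]2C[C@H](C=O)[C@H]1O2`. At the transition state the reacting atoms form a ring of six atoms, in the endo arrangement, with the enal s-cis.

How high is the barrier of this one saddle point? Which kind of energy is meant, and from which starting point is the climb counted? A convention comes before any value: energies are given in electronic energy at ωB97M-V/def2-TZVP//B3LYP-D3(BJ)/def2-SVP in the gas phase, unless something else is named, and a barrier is counted from the separated molecules. Under that convention the saddle point has a barrier in electronic energy above the separated molecules at ωB97M-V/def2-TZVP//B3LYP-D3(BJ)/def2-SVP in the gas phase that comes to 20.0 kcal/mol.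

The kind of energy is varied next, at the level of the geometry and frequencies, where each correction is evaluated. For the vibrational ground state, going from electronic energy to electronic energy with zero-point energy at B3LYP-D3(BJ)/def2-SVP in the gas phase raises the barrier, counted from the separated molecules, by 1.6 kcal/mol. With the thermal terms included, going from electronic energy to enthalpy at B3LYP-D3(BJ)/def2-SVP in the gas phase moves the barrier, counted from the separated molecules, by 0.8 kcal/mol, which counts as about the same. The next kind is the free energy, and going from electronic energy to free energy (harmonic, 1 atm) at B3LYP-D3(BJ)/def2-SVP in the gas phase raises the barrier, counted from the separated molecules, by 14.5 kcal/mol. Carried over to the energies of the convention, the calculation finds a barrier in free energy (harmonic, 1 atm) above the separated molecules at ωB97M-V/def2-TZVP//B3LYP-D3(BJ)/def2-SVP in the gas phase that comes to 34.5 kcal/mol. What does the treatment of the low vibrational modes do to this quantity? With that treatment, going from electronic energy to free energy (low modes after Grimme, 1 atm) at B3LYP-D3(BJ)/def2-SVP in the gas phase raises the barrier, counted from the separated molecules, by 14.9 kcal/mol. The reference concentration is a further setting. The standard state of a free energy in a liquid medium is the agreed concentration of one mole per litre for every dissolved species, in place of the pressure of one atmosphere used for a gas. With that state and harmonic frequencies the step shows a barrier in free energy (harmonic, 1 M) above the separated molecules at ωB97M-V/def2-TZVP//B3LYP-D3(BJ)/def2-SVP in the gas phase that comes to 32.6 kcal/mol. Both settings combined yield a barrier in free energy (low modes after Grimme, 1 M) above the separated molecules at ωB97M-V/def2-TZVP//B3LYP-D3(BJ)/def2-SVP in the gas phase that comes to 33.0 kcal/mol.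

The remaining question is the starting point of the count. From where else can the climb of two partners be counted? With the other starting point the computed climb is a barrier in electronic energy above the complex of the two partners at ωB97M-V/def2-TZVP//B3LYP-D3(BJ)/def2-SVP in the gas phase that comes to 22.4 kcal/mol. In free energy the same starting point gives a barrier in free energy (harmonic, 1 atm) above the complex of the two partners at ωB97M-V/def2-TZVP//B3LYP-D3(BJ)/def2-SVP in the gas phase that comes to 26.4 kcal/mol. How far apart do the two zeros lie at the level of the geometry? There, counted from the complex of the two partners the barrier in electronic energy at B3LYP-D3(BJ)/def2-SVP in the gas phase is 4.2 kcal/mol higher than counted from the separated molecules. Keep basis-set superposition in mind: with a double-zeta basis, partners that sit close use each other's basis functions, so the complex and the saddle point both come out a few kcal/mol too low relative to the separated molecules.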